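In `C[C:5](N)=[N+:9]=[CH-:6].[CH4:8]>>C[CH:5](N)/[N:9]=[CH:6]\[CH3:8]`, a methyl group and an amino group sit on C5, a single hydrogen sits on C6, and C8 carries three hydrogens besides H8. This step is classed by the bonds that change in it: a carbon-carbon bond forms, a carbon-hydrogen bond forms, a carbon-hydrogen bond breaks and a carbon-nitrogen double bond becomes a single bond; the other members are steps that start from two molecules, taken from a public data set and computed anew, that share this pattern. The sorting looks at the changing bonds and at which of them share an atom, at nothing beyond in the molecules; the members hold up to 10 non-hydrogen atoms.

What are the two molecules? One is built on an open chain of three atoms, C5, N9 and C6, joined by two double bonds that share N9. N9 bears a formal positive charge and C6 a formal negative charge, and the molecule as a whole is neutral. The other is methane, whose only bonds are its four carbon-hydrogen bonds, C8-H8 among them.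

Which bonds change? Methane is split across the chain: C8-H8 breaks, and its two atoms go to the two ends of the chain. C8 goes to C6, where the new bond C8-C6 forms. H8 goes to C5, where the new bond C5-H8 forms. C5-N9 drops to a single bond.

What is new in the product? It is an open-chain imine with no formal charges. C6 now bears a methyl group, built on the former methane carbon C8, as well as its hydrogen. C5 now bears the former H8 along with its methyl and amino groups, and has four single bonds.

The geometries come from B3LYP-D3(BJ)/def2-SVP; the barriers, electronic energies in the gas phase, count from the separated molecules.

This step's barrier is 45.6 kcal/mol at B3LYP/def2-SVP and 41.7 kcal/mol at B3LYP-D3(BJ)/def2-SVP: it moves by -3.9 kcal/mol. The 78 steps of its class computed alike show -5.6 kcal/mol in the median for that change, eight of ten between -7.5 kcal/mol and -4.2 kcal/mol: this step lies over the upper end of that span. For a next step computed alike expect the barrier at B3LYP-D3(BJ)/def2-SVP within 1.9 kcal/mol of its barrier at B3LYP/def2-SVP plus the class's median: the sum lay that near in eight of ten or more of the steps counted. This step's own barriers, 45.6 kcal/mol at B3LYP/def2-SVP and 41.7 kcal/mol at B3LYP-D3(BJ)/def2-SVP, differ by 3.9 kcal/mol; with the median added the sum reads 40.0 kcal/mol and misses by 1.7 kcal/mol: within the allowance; that allowance is the span's longer side from the median: a step can lie beyond the end nearer the median and within the allowance. This step is itself among the 78 steps counted.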